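At the reactant end of the path stand two separate neutral molecules, and the step as drawn is `COc1cc[n:1]cc1.C=C[CH2:6][Br:7]>>C=C[CH2:6][n+:1]1ccc(OC)cc1.[Br-:7]`. As drawn, from left to right, this step is a Menshutkin-type alkylation of an azine at nitrogen by an alkyl halide.

The first molecule is a six-membered ring of five carbons and one nitrogen, N1. A methoxy group stands on the ring carbon opposite N1, and N1 itself bears no substituent and no formal charge. The second molecule is a chain of three carbons. C6 stands at one end of the chain and carries Br7, and a carbon-carbon double bond joins the other two carbons.

Across the arrow, C6 is bonded to N1, the ring nitrogen carries a formal positive charge, and Br7 stands alone as an anion with a formal negative charge. Read from the two sides of the arrow, N1-C6 forms and C6-Br7 breaks. The methoxy group and the double bond are drawn the same on both sides, so the reaction concerns N1, C6 and Br7. Three matters stay open: where the transition state lies on the path, how high it stands, and in which order the two bonds change.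

To follow these atoms along the path, two conventions are needed. What follows is electronic energy at B3LYP-D3(BJ)/ma-def2-SVP (with p functions on hydrogen) in a conductor-like polarizable continuum model of acetonitrile wherever nothing else is named, with each barrier counted from the complex of the two partners; the geometries were optimised in that medium too. For the bonds, charges are IAO charges and bond orders are Wiberg bond orders in the IAO basis.

The distance to watch runs from N1 to C6, and beside it stands C6-Br7. 4% into the stretch of the path in which the bonds change, the electronic energy at B3LYP-D3(BJ)/ma-def2-SVP (with p functions on hydrogen) in a conductor-like polarizable continuum model of acetonitrile stands at 4.0 kcal/mol above the complex of the two partners; N1-C6 is 2.68 Å long (bond order 0.04), C6-Br7 is 2.13 Å long (0.82).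

The path then passes through its saddle point. Where on the path does the transition state lie? The transition state lies at 38% of the stretch of the path in which the bonds change. Judged by how far the bond changes have come, the transition state is early.

How high is that transition state? The calculation gives a barrier of 8.9 kcal/mol in electronic energy above the complex of the two partners at B3LYP-D3(BJ)/ma-def2-SVP (with p functions on hydrogen) in a conductor-like polarizable continuum model of acetonitrile. Beside that figure stands a barrier of 15.1 kcal/mol in electronic energy above the complex of the two partners at ωB97M-V/def2-TZVP//B3LYP-D3(BJ)/ma-def2-SVP (with p functions on hydrogen) in a conductor-like polarizable continuum model of acetonitrile.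

The two changing bonds are N1-C6 and C6-Br7. Do they change together or one after the other? Along the path C6-Br7 changes before N1-C6. C6-Br7 is half changed at 38% of the stretch of the path in which the bonds change, and N1-C6 is half changed at 62% of that stretch. Along the path the bonds change in one stage.

Toward the close of the stretch, the atoms to read again are N1, C6 and Br7. 99% into the stretch of the path in which the bonds change, the electronic energy at B3LYP-D3(BJ)/ma-def2-SVP (with p functions on hydrogen) in a conductor-like polarizable continuum model of acetonitrile stands at 14.6 kcal/mol below the complex of the two partners; N1-C6 is 1.62 Å long (bond order 0.84), C6-Br7 is 3.13 Å long (0.03). The point at 99% of that stretch is not the path's end: its energy stands 12.4 kcal/mol above the minimum at the product end of the path. The calculation finds a reaction energy in electronic energy between the minima at the two ends of the path at B3LYP-D3(BJ)/ma-def2-SVP (with p functions on hydrogen) in a conductor-like polarizable continuum model of acetonitrile that comes to -27.0 kcal/mol.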